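`Br[C:1]([CH:5]=[CH2:7])=[CH2:8].FC(F)(F)c1ccc(C[CH:3]=[O:2])cc1`

I start with the ring of atoms in which the bonds change. At the saddle point it holds six atoms: C8, C1, C5, C7, O2 and C3. The step as drawn is `Br[C:1]([CH:5]=[CH2:7])=[CH2:8].FC(F)(F)c1ccc(C[CH:3]=[O:2])cc1>>FC(F)(F)c1ccc(C[C@@H:3]2[CH2:8][C:1](Br)=[CH:5][CH2:7][O:2]2)cc1`. As drawn, from left to right, this step is a hetero-Diels-Alder reaction of a diene with a heterodienophile.

Now I read the structures. C8 and C7 are the two methylene ends of the diene, and C1 carries the bromine. C3 is the aldehyde carbon and O2 is its oxygen. A methylene group links C3 to the benzene ring with the trifluoromethyl group. C8-C3 forms. C7-O2 forms. C3-O2 drops to a single bond. C8-C1 drops to a single bond. C5-C7 drops to a single bond. C1-C5 rises to a double bond. The bromine stays on C1.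

The geometries come from one level, B3LYP-D3(BJ)/def2-SVP: the saddle point and the minima on both sides were optimised there. Every other level is a single point on those geometries. How far does the barrier differ from level to level? How far does the reaction energy differ? I fix my reference before I answer. The level is B3LYP-D3(BJ)/def2-SVP in the gas phase, the energies are given in electronic energy and a barrier is counted from the separated molecules, unless something else is named.

I take the shifts one at a time, functional by functional, basis set by basis set. I begin here: with B3LYP-D3(BJ)/def2-SVP as the reference, B3LYP/6-31G(d)//B3LYP-D3(BJ)/def2-SVP gives a barrier, counted from the separated molecules, that is 7.9 kcal/mol higher, in electronic energy in the gas phase (this shift includes the effect of dropping the dispersion correction). Next I turn to the pair with the shared functional name: with B3LYP-D3(BJ)/def2-SVP as the reference, PBE0-D3(BJ)/def2-SVP//B3LYP-D3(BJ)/def2-SVP gives a barrier, counted from the separated molecules, that is 1.9 kcal/mol lower, in electronic energy in the gas phase. Its partner comes straight away: with B3LYP-D3(BJ)/def2-SVP as the reference, PBE0-D3(BJ)/def2-TZVP//B3LYP-D3(BJ)/def2-SVP moves the barrier, counted from the separated molecules, by no more than 0.7 kcal/mol, in electronic energy in the gas phase: the two values count as about the same. Two levels remain. For the first of them, with B3LYP-D3(BJ)/def2-SVP as the reference, M06-2X/def2-TZVP//B3LYP-D3(BJ)/def2-SVP gives a barrier, counted from the separated molecules, that is 6.2 kcal/mol higher, in electronic energy in the gas phase. For the second, with B3LYP-D3(BJ)/def2-SVP as the reference, ωB97M-V/def2-TZVP//B3LYP-D3(BJ)/def2-SVP gives a barrier, counted from the separated molecules, that is 5.9 kcal/mol higher, in electronic energy in the gas phase.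

Now I want the barriers themselves, level by level, in that same order. The geometry's own level gives a barrier that comes to 17.1 kcal/mol in electronic energy above the separated molecules at B3LYP-D3(BJ)/def2-SVP in the gas phase. I write down a barrier that comes to 25.0 kcal/mol in electronic energy above the separated molecules at B3LYP/6-31G(d)//B3LYP-D3(BJ)/def2-SVP in the gas phase. The pair comes next, with a barrier that comes to 15.2 kcal/mol in electronic energy above the separated molecules at PBE0-D3(BJ)/def2-SVP//B3LYP-D3(BJ)/def2-SVP in the gas phase. Its partner gives a barrier that comes to 17.8 kcal/mol in electronic energy above the separated molecules at PBE0-D3(BJ)/def2-TZVP//B3LYP-D3(BJ)/def2-SVP in the gas phase. I note a barrier that comes to 23.3 kcal/mol in electronic energy above the separated molecules at M06-2X/def2-TZVP//B3LYP-D3(BJ)/def2-SVP in the gas phase. The list of barriers closes with a barrier that comes to 23.0 kcal/mol in electronic energy above the separated molecules at ωB97M-V/def2-TZVP//B3LYP-D3(BJ)/def2-SVP in the gas phase.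

That leaves the reaction energies, and I keep to my order. The geometry's own level gives a -30.3 kcal/mol reaction energy in electronic energy between the separate, relaxed molecules of the two sides at B3LYP-D3(BJ)/def2-SVP in the gas phase. I set down a -23.8 kcal/mol reaction energy in electronic energy between the separate, relaxed molecules of the two sides at B3LYP/6-31G(d)//B3LYP-D3(BJ)/def2-SVP in the gas phase. The pair brings a -38.9 kcal/mol reaction energy in electronic energy between the separate, relaxed molecules of the two sides at PBE0-D3(BJ)/def2-SVP//B3LYP-D3(BJ)/def2-SVP in the gas phase and a -33.6 kcal/mol reaction energy in electronic energy between the separate, relaxed molecules of the two sides at PBE0-D3(BJ)/def2-TZVP//B3LYP-D3(BJ)/def2-SVP in the gas phase. Then I have a -30.6 kcal/mol reaction energy in electronic energy between the separate, relaxed molecules of the two sides at M06-2X/def2-TZVP//B3LYP-D3(BJ)/def2-SVP in the gas phase. My list closes with a -30.4 kcal/mol reaction energy in electronic energy between the separate, relaxed molecules of the two sides at ωB97M-V/def2-TZVP//B3LYP-D3(BJ)/def2-SVP in the gas phase.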